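The question: for the step `CS/[CH:3]=[CH:6]/[CH:5]=[CH2:8].COCC[CH:7]=[O:1]>>COCC[C@@H:7]1[C@@H:3](SC)[CH:6]=[CH:5][CH2:8][O:1]1`, what does the transition state look like, and how high is the barrier above the two separated molecules?

The forecaster could see the two structures, the bonds that change, the level, the medium and what was asked, and it could see no number of the calculation.

As drawn, from left to right, this step is a hetero-Diels-Alder reaction of a diene with a heterodienophile.

Partner A is `[CH2:8]=[CH:5]/[CH:6]=[CH:3]/SC`, which bears C3, C5, C6 and C8, and partner B is `COCC[CH:7]=[O:1]`, which bears O1 and C7.

Partner A is a chain of four carbons in the sequence C3, C6, C5, C8, with double bonds at C3-C6 and C5-C8. C3 bears the methylthio group, and C8 is a methylene end. Partner B is an aldehyde with the double bond C7-O1, and C7 bears the methoxyethyl chain. C3-C7 forms and C8-O1 forms, so a six-membered ring closes through C3, C6, C5, C8, O1 and C7. C6-C5 rises to a double bond, while C3-C6, C5-C8 and C7-O1 drop to single bonds.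

The forecaster mistakenly reasoned that the sulfur lone pair pushed density onto C3, whereas such a donor enriches C6 and the far end C8. From that mistaken premise it reasoned that C3 would attack the carbonyl carbon C7 and that the carbonyl oxygen O1 would close onto the unsubstituted end C8. The forecaster expected the two bonds to form at once but unevenly; it reasoned that C3-C7 would be well advanced at the transition state and that C8-O1 would still be long. For the height of the climb, the forecaster argued that an aliphatic aldehyde was a poor partner without an acid and that the diene would have to pay to reach its cisoid shape. It reasoned that the sulfur donor would lower the gap somewhat and that electronic energy from separated molecules carried no entropy penalty. The forecaster inferred its figure for the barrier from these points. The forecaster judged that an advanced C3-C7 set against a barely started C8-O1 would place the transition state centrally.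

The energies come next. Here the level is ωB97M-V/def2-TZVP//B3LYP-D3(BJ)/def2-SVP in the gas phase, energies are told in electronic energy and a barrier is measured from the separated molecules, save where something else is named. The path computed for this step runs through the exo saddle point. Over the whole step the calculation gives a reaction energy of -25.2 kcal/mol at ωB97M-V/def2-TZVP//B3LYP-D3(BJ)/def2-SVP in the gas phase, in electronic energy, between the separate, relaxed molecules of the two sides. For the climb to the saddle point, on the geometries optimised at B3LYP-D3(BJ)/def2-SVP, the saddle point's and those of the minima on both sides, the barrier in electronic energy above the separated molecules in the gas phase comes to 23.9 kcal/mol at B3LYP-D3(BJ)/def2-SVP, 27.7 kcal/mol at B3LYP-D3(BJ)/def2-TZVP, 22.3 kcal/mol at PBE0-D3(BJ)/def2-SVP, 29.6 kcal/mol at ωB97X-D/6-311+G(d,p) and 29.5 kcal/mol at ωB97M-V/def2-TZVP. The blind forecast of 24.0 kcal/mol for the barrier in electronic energy above the separated molecules at ωB97M-V/def2-TZVP//B3LYP-D3(BJ)/def2-SVP in the gas phase was 5.5 kcal/mol too low.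

The saddle point itself has a single imaginary frequency of 555i cm-1, and the path has a single stage. The optimised transition state has C3-C7 measuring 2.14 Å at the transition state. The forecast of 2.05 Å for C3-C7 was 0.09 Å too short, which counts as a hit. On the oxygen side stands C8-O1 measuring 1.93 Å. The forecast of 2.55 Å for C8-O1 was 0.62 Å too long. For comparison, the finished ring has C3-C7 measuring 1.54 Å at the product end of the path and C8-O1 measuring 1.41 Å.

How far have the electrons moved at this point? By bond order is meant the Wiberg bond order in the IAO basis, by charge the IAO charge, at B3LYP-D3(BJ)/def2-SVP. Between the two partners, the gap from the HOMO of partner A to the LUMO of partner B at B3LYP-D3(BJ)/def2-SVP, 4.6 eV, is smaller than the gap from the HOMO of partner B to the LUMO of partner A at B3LYP-D3(BJ)/def2-SVP, 6.1 eV. In the computed structure, partner A has given up 0.18 e of charge at the transition state, and partner B has taken up 0.18 e of charge at the transition state. The methylene end shows -0.29 e on C8 at the reactant end of the path and -0.12 e on C8 at the transition state. The carbonyl carbon shows 0.27 e on C7 at the reactant end of the path and 0.15 e on C7 at the transition state.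

The bonds already present come next. The chain of partner A has C6-C5 with a bond order of 1.45, C3-C6 with a bond order of 1.38 and C5-C8 with a bond order of 1.41. The carbonyl group of partner B has C7-O1 with a bond order of 1.42.

What remains is the position of the transition state on the path. For the new bonds, the bond order of C3-C7 at the transition state, 0.42, and that of C8-O1, 0.42, are about the same. In the imaginary mode, C3-C7 makes up 49% of the stretching of the two forming bonds in the imaginary mode, and C8-O1 makes up 51% of the stretching of the two forming bonds in the imaginary mode. Measured against the whole change, C3-C7 stands at 42% of its change in bond order at the transition state, and C8-O1 stands at 43% of its change in bond order. On average the two forming bonds stand at 43% of their change in bond order. The blind forecast that the transition state would be central holds: this is a central transition state.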